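Every bond stays in place across this step, and the start and the end are drawn alike: `c1cc(cc(c1)F)OCc1nc2c(o1)[CH2:1][N:5]([CH2:6]C2)[C:4](=[O:2])[c:3]1cc(F)cc(F)c1`. The moving part is C4-N5, which joins the carbonyl carbon to the ring nitrogen. C4 also carries a difluorophenyl ring through C3, and N5 sits in a saturated ring fused to an oxazole, with C1 bonded to the oxazole and C6 leading to a further methylene. What happens here is a turn around the carbon-nitrogen bond of a tertiary amide. The oxazole bears a fluorophenoxymethyl arm, remote from the axis. A neural network potential named OrbMol v2 gave the energies and coordinates.

The forecaster began from the drawing: a tertiary benzamide whose partial double bond had to break at the saddle, with ring methylenes on both sides of the nitrogen, which made the rotamers nearly equal and the case that of a piperidine-type benzamide. Several considerations pushed the barrier below that of a simple alkyl amide, the forecaster reasoned: the aryl ring, turned out of the carbonyl plane in the minimum, could come into line and conjugate once the nitrogen stopped feeding the carbonyl, the crowded ground state shed strain on turning, and the gas phase offered no stabilisation to the more dipolar starting amide. Against these, the meta fluorines made the carbonyl more electron-demanding and strengthened nitrogen donation, while the electron-poor oxazole on C1 weakened it a little, and the forecaster let the pair roughly cancel. The forecast settled on a barrier somewhat beneath the usual amide range. At the saddle the nitrogen was expected to pyramidalise and the axis to stretch toward a single bond. The forecaster also favoured a saddle with the nitrogen lone pair anti to the carbonyl oxygen.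

The potential imitates ωB97M-V with def2-TZVPD. The turn can be followed through the atoms on N5. C6 and C1 trade places: C6 is on the side of O2 before the turn, C1 after the turn. The dihedral angle O2-C4-N5-C6 reads 62° in the transition structure, against about 0° before the turn and about 160° after the turn. The torsion angle O2-C4-N5-C1 runs from about -155° through -67° in the transition state to about 5°. At the saddle point both groups on N5 lean toward O2, one on each face of the carbonyl plane. The geometry at the axis comes next. At the saddle point C4-N5 comes to 1.44 Å; it is 1.37 Å before the turn and 1.37 Å after the turn. For the axis at the saddle point the guess, 1.44 Å, equals what was computed. The nitrogen and the carbonyl follow. The total of the bond angles around N5 goes from 355° before the turn to about 340° in the transition structure and to 356° after the turn. At the saddle point C4-O2 is 1.20 Å; it is 1.22 Å before the turn and 1.22 Å after the turn. The aryl side comes last. C4-C3 is 1.50 Å before the turn, 1.50 Å at the saddle point and 1.51 Å after the turn. A turn about C4-C3 comes with the motion. The energies complete the account. Gas-phase electronic energy is meant, measured from the first minimum. The path crosses a saddle point 14.0 kcal/mol above the start. The path was traced from a single initial conformer. The end minus the start is 0.8 kcal/mol, too little to call one the lower. The guess for the barrier, 13.5 kcal/mol, proved 0.5 kcal/mol too low. Only one of the two ways over the top was calculated.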